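The forecaster could see the two drawn reactants, the drawn product, the list of bonds that change and the remark that the path is the s-trans one; it could see no energy, no distance and no bond order. The reaction is `CC(=O)[CH:6]=[N+:7]=[N-:1].C1[CH:3]=[CH:4]1>>CC(=O)[C@@H:6]1[N:7]=[N:1][C@H:4]2C[C@@H:3]12`. On the names, partner A is `CC(=O)[CH:6]=[N+:7]=[N-:1]`, which bears N1, C6 and N7, and partner B is `[CH:4]1=[CH:3]C1`, which bears C3 and C4. In partner A an acetyl group stands on C6, and C6 is joined through N7 to the terminal nitrogen N1. Partner B is a ring of three carbons whose double bond lies between C3 and C4. In the product `CC(=O)[C@@H:6]1[N:7]=[N:1][C@H:4]2C[C@H:3]21` C6 is bonded to C3 and N1 to C4, so a new ring of five atoms has closed, made of C6, N7, N1, C4 and C3. The three-membered carbon ring is still there and shares the C3-C4 edge with the new ring. As drawn, C3-C4 drops to a single bond, and the two bonds that form are C6-C3 and N1-C4.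

From these drawings the forecaster reasoned that both bonds would close in one cycloaddition step. It reasoned that the small unsaturated ring of partner B stores energy in its angles that would be set free as C3 and C4 rehybridise. The barrier should therefore be low. On the same argument the saddle point was expected to come early, with the partners still apart and the new bonds long. The forecaster thought that the acetyl group would draw electron density away from C6 and make the carbon end poorer as a nucleophile. It reasoned that partner B would then react mainly by donating into partner A. The forecaster argued that the carbon end carries the largest coefficient of the accepting orbital (probably a mistake, since in a diazo ketone the terminal nitrogen has the larger coefficient of the two ends) and should engage before the nitrogen end. C6-C3 was thus expected to be the shorter of the two forming bonds at the saddle point and N1-C4 the longer.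

The geometry of the saddle point comes before any energy. In the optimised structure the reacting atoms form a ring of five atoms, and the carbon-carbon contact appears as a C6-C3 distance of 2.26 Å at the transition state. For this contact, the forecast of 2.25 Å for C6-C3 is 0.01 Å shorter than the calculated value and counts as a hit. At the nitrogen end the same structure has an N1-C4 distance of 2.32 Å. The forecast of 2.45 Å for N1-C4 is 0.13 Å longer than the calculated value and counts as a hit. For reference, the finished ring shows a C6-C3 distance of 1.51 Å at the product end of the path and an N1-C4 distance of 1.45 Å.

How high does the saddle point lie? A convention is needed here: unless something else is named, an energy here is an electronic energy at ωB97M-V/def2-TZVP on geometries from B3LYP-D3(BJ)/def2-SVP in the gas phase, and a barrier is counted from the separated molecules. A splitting of the barrier at the level of the geometries is available, and the 16.3 kcal/mol of electronic energy to distort partner A, the 6.2 kcal/mol of electronic energy to distort partner B and the electronic interaction energy of -14.0 kcal/mol between them add up to the barrier of 8.5 kcal/mol in electronic energy above the separated molecules at B3LYP-D3(BJ)/def2-SVP in the gas phase. Between the two distortion terms, the electronic distortion energy of partner A at B3LYP-D3(BJ)/def2-SVP in the gas phase, 16.3 kcal/mol, is larger than that of partner B, 6.2 kcal/mol. The energy of the whole step is a reaction energy in electronic energy between the separate, relaxed molecules of the two sides at ωB97M-V/def2-TZVP//B3LYP-D3(BJ)/def2-SVP in the gas phase that comes to -58.9 kcal/mol. With the triple-zeta energies the calculation finds a barrier in electronic energy above the separated molecules at ωB97M-V/def2-TZVP//B3LYP-D3(BJ)/def2-SVP in the gas phase that comes to 11.8 kcal/mol. Set against this number, the blind forecast of 9.0 kcal/mol for the barrier in electronic energy above the separated molecules at ωB97M-V/def2-TZVP//B3LYP-D3(BJ)/def2-SVP in the gas phase lies 2.8 kcal/mol under the calculated value.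

What remains is how far the bonding has come at the saddle point. On the quantities used, charges are IAO charges and bond orders are Wiberg bond orders in the IAO basis, at B3LYP-D3(BJ)/def2-SVP. For the two new bonds, the bond order of C6-C3 at the transition state, 0.29, and that of N1-C4, 0.26, are about the same. The bonds inside the partners that change their order show a bond order of 1.61 for C3-C4 at the transition state, a bond order of 1.27 for C6-N7 and a bond order of 2.30 for N7-N1, which is drawn as a double bond in both reactant and product and changes only in its computed order. Counted as progress, the two forming bonds have made 27% of their change in bond order on average. As to charge passed between the partners, partner A has given up 0.06 e of charge at the transition state. By this measure, the forecast that partner B would mainly donate into partner A does not hold. Regarding the place of the saddle point on the path, the blind forecast that the transition state would be early holds: this is an early transition state.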